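What barrier does this step have in two kinds of calculation, and what do I allow for on the next step of its class?

Start with the groups at the reacting atoms, and read them off the step as drawn: `COC[C:8](=[O:3])/[CH:2]=[CH:6]\[O:7][C:1](C)=O>>COC/[C:8]([O:3][C:1](C)=O)=[CH:2]/[CH:6]=[O:7]`. The step drawn here, read from left to right, is a 1,5-shift of an acyl group between the two oxygens of an enol ester of a 1,3-dicarbonyl compound.

In the reactant, C8 is a ketone carbon: it carries O3 as its carbonyl oxygen, a methoxymethyl group and the carbon C2. C2 and C6 share a double bond, each bears one hydrogen, and C6 carries O7. O7 is the ester oxygen that links C6 to C1, and C1 is the carbonyl carbon of an acetyl group, with a methyl group and its own carbonyl oxygen. As drawn, C8 and O7 stand on the same side of the C2-C6 double bond. O3 and O7 thus lie at the two ends of a chain of three carbons, C8, C2 and C6, and the acetyl group sits on O7.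

In the step, O3-C1 forms and O7-C1 breaks: the acetyl group passes from one oxygen to the other, and C1 keeps its methyl group and carbonyl oxygen. C8-C2 rises to a double bond, C2-C6 drops to a single bond, C6-O7 rises to a double bond and O3-C8 drops to a single bond. No hydrogen changes its atom, and the methoxymethyl group stays on C8. What is new in the product is the enol ester at the other end of the chain: C8 now bears O3 as an ester oxygen, and C6 bears O7 as the carbonyl oxygen of an aldehyde group, with O3 and C6 on the same side of the C8-C2 double bond.

Geometries from B3LYP-D3(BJ)/def2-SVP; on them electronic energies in the gas phase, barriers from the reactant at its lowest located minimum. Between B3LYP-D3(BJ)/def2-SVP and ωB97M-V/def2-TZVP this step's barrier moves by +2.4 kcal/mol: from 14.2 kcal/mol to 16.6 kcal/mol. Eight of ten of the 160 steps of its class computed alike show a move between +1.0 kcal/mol and +2.9 kcal/mol, with a median of +1.8 kcal/mol: this step lies inside that span. Add the class's median to a barrier at B3LYP-D3(BJ)/def2-SVP: in eight of ten or more of these steps the sum lay within 1.1 kcal/mol of the barrier at ωB97M-V/def2-TZVP; on a next step of the class allow for as much. This step's own sum, 16.0 kcal/mol, misses its barrier at ωB97M-V/def2-TZVP by 0.6 kcal/mol: within the allowance.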